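Bonds to keep straight in `O=[C:8]=[CH:7]F.c1ccc(CC[CH:9]=[O:2])cc1>>O=[C:8]1[C@H:7](F)[C@@H:9](CCc2ccccc2)[O:2]1`: C7-C9 forms, C8-O2 forms, C7-C8 drops to a single bond and C9-O2 drops to a single bond. The step drawn here, read from left to right, is a [2+2] cycloaddition of a ketene with a carbonyl compound to a beta-lactone.

So two bonds form and two double bonds are reduced, with nothing cut outright. No atom leaves, and no formal charge appears on either side of the arrow.

Taking the partners one at a time, the ketene is `O=[C:8]=[CH:7]F`. Reading along it, an unlabelled oxygen is double-bonded to C8, and C8 is double-bonded to C7. C8 carries nothing else. C7 carries one fluorine and one hydrogen, and the fluorine is the one substituent on the ketene.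

The carbonyl partner is the aldehyde `[O:2]=[CH:9]CCc1ccccc1`. Its carbonyl group is C9 double-bonded to O2. C9 carries one hydrogen and a chain that starts with a methylene group right next to C9. A second methylene group comes next, and the chain ends in a phenyl group. Two methylene groups therefore stand between C9 and the phenyl group. No atom of that chain has a bond on the list of changes, and the same goes for the phenyl group.

The pairing to remember: C7, the carbon with the fluorine, goes to the aldehyde carbon C9, and the ketene's central carbon C8 goes to the aldehyde oxygen O2. Carbon joins carbon on one side, carbon joins oxygen on the other.

The product is the beta-lactone `O=[C:8]1[O:2][C@H:9](CCc2ccccc2)[C@H:7]1F`. Its ring is four-membered. Walking round that ring gives C8, C7, C9, O2 and back to C8. C8 keeps its unlabelled oxygen as a double bond and now holds C7 and O2 by single bonds, which makes it the lactone carbonyl carbon. C7 holds the fluorine, its hydrogen, C8 and C9. C9 holds O2, C7, its hydrogen and the phenyl-bearing chain. Each of C7 and C9 has four different groups on it, so the product has two stereocentres, and it is drawn as one stereoisomer, with the fluorine on one ring carbon and the chain on the neighbouring ring carbon.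

A bond's progress is the share made of its change in Wiberg bond order from end to end of the path; the energies, electronic, in the gas phase, at B3LYP-D3(BJ)/def2-SVP, count from the complex of the two partners. The barrier comes to 13.8 kcal/mol, the reaction energy to -38.2 kcal/mol. The saddle point has C7-C9 at 2.47 Å (bond order 0.22) and C8-O2 at 1.76 Å (bond order 0.44). On the mean the two forming bonds have come 32% of their way at the saddle point; the 342 steps of its class computed alike show a median of 34%, eight of ten between 29% and 41%: this step lies inside that span. Cut in two at their median reaction energy, -30.7 kcal/mol, these steps part so: the more downhill half has its saddle points at a median of 32%, the other half at 36%: 4 points apart, the more downhill half the less far along, but step by step the tie is weak (a correlation of +0.33 between reaction energy and progress; under +0.50): in this class the two halves do not part clearly; this step is of the more downhill half. Beside two other classes computed alike, from the most downhill on, each with its median reaction energy and the median of how far the bonds have come at its saddle points: 223 steps of the kind a 1,3-dipolar cycloaddition of a nitrone to an alkyne: -43.3 kcal/mol, 31%; this step's own class, 342 steps: -30.7 kcal/mol, 34%; 143 steps of the kind a [2+2] cycloreversion of a beta-lactone to a ketene and a carbonyl compound: +25.4 kcal/mol, 62%. Eight of ten or more of the steps of this step's class keep within 7 points of its median; allow for as much on a next step of the class.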